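I look at the reactant, `C/[N:8]=[C:7](C)\[C:4](N)=[C:2](/C)N`. It is a chain of four reacting atoms: C2, C4, C7 and N8. C2 carries a methyl group and an amino group. C4 carries an amino group. C7 carries a methyl group. N8 carries a methyl group. As drawn, C2 and C4 share a double bond, and C7 and N8 share another.

Now the apparent fork. Channel 2 reads `C/[N:8]=[C:7](C)\[C:4](N)=[C:2](/C)N>>C[N:8]1[C:7](C)=[C:4](N)[C@:2]1(C)N`. Channel 1 reads `C/[N:8]=[C:7](C)\[C:4](N)=[C:2](/C)N>>C[N:8]1[C:7](C)=[C:4](N)[C:2]1(C)N`. I compare the bond changes. In both, C2-N8 forms, and a ring of four atoms closes. C4-C2 drops to a single bond. C4-C7 rises to a double bond. C7-N8 drops to a single bond. The bonds are identical, and the two channels are one and the same reaction, which gives both enantiomers of the product. Any gap between the channels' numbers comes only from the shapes of the structures computed, not from the hand or stereo mark drawn. Channel 2's product is drawn as `C[C:7]1=[C:4](N)[C@:2](C)(N)[N:8]1C`, with an arbitrary configuration written at C2. Channel 1's is drawn as `CC1=C(N)C(C)(N)N1C`, with none written there.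

What would one expect from that alone? The forecaster reasoned that C2 should become the only stereocentre of the product. It reasoned that the ring nitrogen would invert readily and could fix no configuration of its own. The forecaster argued that the two senses of ring closure should give mirror-image transition states and mirror-image products. It reasoned that mirror images would have equal energies, so that both barriers should be equal. The forecaster thought that the substituents would act alike in both channels. Any leftover gap was expected to be numerical noise.

I go to the saddle points, geometry before energy. On the new bond: C2-N8 at the transition state of channel 1, 2.25 Å, and that bond at the transition state of channel 2, 2.25 Å, are about the same. For how far the bonds have changed I fix a convention: bond orders are Wiberg bond orders in the IAO basis, at B3LYP-D3(BJ)/def2-SVP on the data set's geometries. On the position of the saddle points: the transition state is early in both channels.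

Now I need energies. One convention for them: what follows is electronic energy at B3LYP-D3/TZVP in the gas phase wherever nothing else is named, with each barrier counted from the reactant as the data set optimised it on its own. The energies are the RGD1 data set's own, at B3LYP-D3/TZVP; the set assigned each saddle point to its reaction with a trained classifier and reports no path followed from any of them at a DFT level; bond orders and charges are ours, at B3LYP-D3(BJ)/def2-SVP on the data set's geometries.

I take the two product sides next: the reaction energy in electronic energy at B3LYP-D3/TZVP in the gas phase (between the molecules of the two sides, each as the data set optimised it on its own) on channel 1, 17.7 kcal/mol, and that on channel 2, 17.7 kcal/mol, are about the same.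

Then the barriers. The calculation gives a gap: the barrier in electronic energy at B3LYP-D3/TZVP in the gas phase (above the reactant as the data set optimised it on its own) of channel 2 lies 1.3 kcal/mol above that of channel 1. On the order of the two: channel 1 has a lower computed saddle point than channel 2, of the channels that the data set holds from this reactant, but that is no choice between products.

On the size of the gap: the blind forecast of 0.0 kcal/mol for the gap between the two barriers in electronic energy at B3LYP-D3/TZVP in the gas phase (above the reactant as the data set optimised it on its own) came out 1.3 kcal/mol too small. On the two barriers side by side: the blind forecast that the two barriers would come out about the same does not hold: the barrier in electronic energy at B3LYP-D3/TZVP in the gas phase (above the reactant as the data set optimised it on its own) on channel 2, 44.2 kcal/mol, is higher than that on channel 1, 42.9 kcal/mol. Mirror images do have equal energies; the gap shows only that the structures computed differ in shape and are not exact mirror images.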